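What could the forecaster see, and what not? It saw the reactant `[H]/N=[CH:2]\[C:7](C)(C=O)[CH:1]=[C:3]=C`, the product `[H]/N=[CH:2]/[C:3](=C)/[CH:1]=[C:7](\C)C=O`, and which bonds change. It saw no number of the calculation.

The drawn structures say this much. In the reactant C2, the carbon of the imine group, is bonded to C7, which also bears a methyl group, an aldehyde group and C1. In the product C2 is bonded to C3, the middle carbon of what was the allene. C3-C2 forms and C7-C2 breaks. C7-C1 rises to a double bond, and C3-C1 drops to a single bond. The four reacting atoms make a ring of four at the saddle point.

What did the forecaster make of that? The forecaster reasoned that the two partial bonds share the migrating atom, so that both should be long at once. It reasoned that a shift of this kind would be electronically unfavourable and would carry diradical character. The forecaster thought that the fragment left at C7 would be spread over three carbons and helped by the aldehyde and methyl groups, and that the imine would spread the density on C2 onto nitrogen. It expected these groups to bring the cost down, but it expected a price for nearly severing one bond before the other is worth much. The forecaster judged the product to be more stable, which it thought would pull the saddle point toward the reactant. It reasoned that breaking would have to go ahead of forming, so that the two pulls should balance into a central transition state.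

What has to be known before any number is trusted? Whose numbers they are. The RGD1 data set reports no path followed from this saddle point at a DFT level; it assigned the saddle point to this reaction with a trained classifier; the energies, at B3LYP-D3/TZVP, are the set's own, and the bond orders and charges are ours, at B3LYP-D3(BJ)/def2-SVP on the set's geometries. On conventions, energies are given in electronic energy at B3LYP-D3/TZVP in the gas phase, unless something else is named, and a barrier is counted from the reactant as the data set optimised it on its own.

How long are the two partial bonds? The calculation gives lengths of 2.33 Å for C3-C2 and 2.40 Å for C7-C2 at the transition state. How much bonding is there in them? Here the charges are IAO charges and the bond orders are of Wiberg's kind, in the IAO basis, at B3LYP-D3(BJ)/def2-SVP on the data set's geometries. The calculation gives a bond order of 0.28 for C3-C2 at the transition state and a bond order of 0.27 for C7-C2. On how far each has come: C3-C2 has made 28% of its change in bond order, and C7-C2 has made 72% of its change in bond order. For the pair, on average the two forming and breaking bonds stand at 50% of their change in bond order. The other two ring bonds show a bond order of 1.26 for C7-C1 and a bond order of 1.50 for C3-C1.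

How high is the saddle point? The calculation gives a barrier in electronic energy at B3LYP-D3/TZVP in the gas phase (above the reactant as the data set optimised it on its own) that comes to 63.3 kcal/mol. Where does the product stand? The calculation gives a reaction energy of -20.7 kcal/mol in electronic energy at B3LYP-D3/TZVP in the gas phase (between the molecules of the two sides, each as the data set optimised it on its own). For the way back it gives a reverse barrier of 84.1 kcal/mol in electronic energy at B3LYP-D3/TZVP in the gas phase (above the product as the data set optimised it on its own).

Now the verdicts, item by item. On the forming bond: the blind forecast of 2.30 Å for C3-C2 at the transition state was 0.03 Å too short, which counts as a hit. On the breaking bond: the forecast of 2.20 Å for C7-C2 was 0.20 Å too short. On the position of the saddle point: the blind forecast that the transition state would be central holds: the transition state is central. On the height: the blind forecast of 38.0 kcal/mol for the barrier in electronic energy at B3LYP-D3/TZVP in the gas phase (above the reactant as the data set optimised it on its own) was 25.3 kcal/mol too low.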